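`CC(C)(C)[C:5]#[CH:3].C[BH:6]C`

The alkyne carries a tert-butyl group on its internal carbon C5, and C3 is the terminal carbon of the triple bond. In the borane, B6 bears two methyl groups and the hydrogen H6. The reaction is `CC(C)(C)[C:5]#[CH:3].C[BH:6]C>>CC(C)(C)[C:5](=[CH2:3])[B:6](C)C`. The step drawn here, read from left to right, is a hydroboration of an alkyne by a free monomeric borane, boron and hydrogen adding to one side over four centres. Boron ends up on the internal carbon C5, and H6 ends up on the terminal carbon C3. Two new bonds form, C5-B6 and C3-H6, and B6-H6 breaks.

From these structures the forecaster reasoned that the empty orbital on boron would engage the triple bond and that the hydrogen would then migrate from boron to carbon. It reasoned that the path should therefore run in a single stage. The carbon-boron bond should begin to form before the hydrogen had moved far. The forecaster expected B6-H6 to change before C3-H6. The forecaster reasoned that the tert-butyl group on C5 and the two methyl groups on boron should raise the barrier somewhat, and it judged that an alkyne should still react readily with a borane lacking strong electron withdrawal. The forecaster concluded that the transition state should be central, since the boron-carbon bond would be partly formed with the hydrogen only partway across.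

The level is B3LYP-D3(BJ)/def2-SVP in the gas phase and the energies are given in electronic energy, unless something else is named; a barrier is counted from the complex of the two partners. By bond order is meant the Wiberg bond order in the IAO basis. Attention goes to C5-B6, C3-H6 and B6-H6: at 2% of the stretch of the path in which the bonds change the electronic energy at B3LYP-D3(BJ)/def2-SVP in the gas phase is 3.8 kcal/mol above the complex of the two partners, with C5-B6 at 2.44 Å (bond order 0.16), C3-H6 at 2.37 Å (0.01), B6-H6 at 1.22 Å (0.94).

Where does the transition state lie? The transition state comes at 38% of the stretch of the path in which the bonds change. Looking again at C5-B6, C3-H6 and B6-H6, at 38% of the stretch of the path in which the bonds change the electronic energy at B3LYP-D3(BJ)/def2-SVP in the gas phase is 6.9 kcal/mol above the complex of the two partners, with C5-B6 at 1.92 Å (bond order 0.43), C3-H6 at 1.97 Å (0.07), B6-H6 at 1.23 Å (0.83). At 38% of that stretch the path is not yet at its end: the energy there lies 49.7 kcal/mol above the minimum at the product end of the path. The calculation finds a -42.8 kcal/mol reaction energy in electronic energy between the minima at the two ends of the path at B3LYP-D3(BJ)/def2-SVP in the gas phase.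

How high is the climb to the transition state? The calculation gives a barrier of 7.0 kcal/mol in electronic energy above the complex of the two partners at ωB97M-V/def2-TZVP//B3LYP-D3(BJ)/def2-SVP in the gas phase. The path itself has a barrier of 6.9 kcal/mol in electronic energy above the complex of the two partners at B3LYP-D3(BJ)/def2-SVP in the gas phase. The blind forecast of 14.0 kcal/mol for the barrier in electronic energy above the complex of the two partners at B3LYP-D3(BJ)/def2-SVP in the gas phase came out 7.1 kcal/mol too high. Regarding the place of the saddle point, the blind forecast that the transition state would be central does not hold: the three forming and breaking bonds have made 21% of their change in bond order at the transition state, on average: by that measure (under 40% early, over 60% late) it is early; where it lies on the way, in per cent of the stretch, is another measure.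

Do the bonds change together or one after the other? Along the path C3-H6 lags behind C5-B6. For the two bonds to H6, the blind forecast that B6-H6 would change before C3-H6 along the path has the bond orders leaning in its favour: they put B6-H6 slightly ahead at the transition state, though the lead is not large enough on every measure for a firm call. The forecast that the path would run in one stage holds: the path runs in one stage.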